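`[H]/N=[C:2](/C)[O:7][C:3](N)=[CH2:5]`

Let me take this one bond at a time. C2-C5 forms. C2-O7 breaks. That is the whole list of bonds made and broken, and I hold on to it.

The starting structure is `[H]/N=[C:2](/C)[O:7][C:3](N)=[CH2:5]`. I read it atom by atom. C2 is the imine carbon; it carries a methyl group and it is bonded to O7. O7 bridges to C3. C3 carries an amino group and is double bonded to the methylene end C5. The target is `[H]/N=[C:2](/C)[CH2:5][C:3](N)=[O:7]`. There C2 keeps its imine nitrogen and its methyl group, and its third partner is now C5. C3 keeps the amino group.

Two further bonds change their drawn order. C3-O7 rises to a double bond. C3-C5 drops to a single bond. So the imine carbon moves from the oxygen end of a three-atom unit to its carbon end.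

I count the reacting atoms: C2, O7, C3, C5. At the transition state the reacting atoms form a ring of four atoms.

Now my questions. How high is the climb? Where on the path does the transition state lie? Which of the two bonds at C2 has come further there? How many stages does the path have?

I need conventions. For the bonds, the bond orders are of Wiberg's kind, in the IAO basis. For the rest, energies are given in electronic energy at B3LYP-D3(BJ)/def2-SVP in the gas phase, unless something else is named, and a barrier is counted from the minimum at the reactant end of the path.

I start walking from the reactant end. I watch C2 and its two partners, O7 and C5. What do the two distances look like at a point on the climb? 27% into the stretch of the path in which the bonds change, the electronic energy at B3LYP-D3(BJ)/def2-SVP in the gas phase stands at 37.9 kcal/mol above the minimum at the reactant end of the path; C2-C5 is 2.30 Å long (bond order 0.14), C2-O7 is 1.68 Å long (0.65).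

Next I want the top. As to its place, the transition state lies at 41% of the stretch of the path in which the bonds change. By another yardstick, judged by how far the bond changes have come, the transition state is central. Now the two bonds at C2 at that spot. In the computed structure, C2-O7 is further along than C2-C5 at the transition state.

How far along does each bond reach its midpoint? For the old bond, C2-O7 is half changed at 38% of the stretch of the path in which the bonds change. For the new bond, C2-C5 is half changed at 50% of that stretch.

The stages are my next question. Is there any resting place between the two ends? According to the calculation, the path has a single stage.

Now the height. The path's own top gives a barrier of 44.3 kcal/mol in electronic energy above the minimum at the reactant end of the path at B3LYP-D3(BJ)/def2-SVP in the gas phase. A second treatment on the same geometry yields a barrier of 46.1 kcal/mol in electronic energy above the minimum at the reactant end of the path at ωB97M-V/def2-TZVP//B3LYP-D3(BJ)/def2-SVP in the gas phase.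

I move on to the product end. I look once again at C2, at O7 which it has left, and at C5 which it now holds. Where do the atoms stand close to the end of the stretch, and where is the energy? 97% into the stretch of the path in which the bonds change, the electronic energy at B3LYP-D3(BJ)/def2-SVP in the gas phase stands at 1.1 kcal/mol below the minimum at the reactant end of the path; C2-C5 is 1.66 Å long (bond order 0.91), C2-O7 is 2.25 Å long (0.04).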